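Which groups sit on the reacting atoms? In `CC(=O)O[C@@H:9]1[C:1](=O)[CH:7]=[C:8]1c1ccccc1>>CC(=O)O/[CH:9]=[C:8](/c1ccccc1)[CH:7]=[C:1]=O`, C9 bears an acetoxy group, joined through its ester oxygen, and one hydrogen. C1 is a carbonyl carbon, C7 bears one hydrogen, and C8 bears a phenyl group.

What kind of step is this?

As drawn, from left to right, this step is an electrocyclic ring opening of a cyclobutenone to a vinylketene.

What is the molecule on the left? It contains a ring of four carbon atoms, and that ring holds a ketone carbonyl and one carbon-carbon double bond. Around the ring, C1 is joined to C7, C7 to C8 by the double bond, C8 to C9, and C9 back to C1.

What is the molecule on the right? It is an open chain running from C9 through C8 and C7 to C1, and its only remaining ring is that of the phenyl group. The ketene unit stands at the C1 end and the acetoxy group at the C9 end.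

Which bonds are gone, and which are new? C1-C9 breaks. No new bond joins two atoms that were unbonded in the reactant. C8-C9 rises to a double bond, C1-C7 rises to a double bond, and C7-C8 drops to a single bond.

What becomes of the atoms at the broken bond? In the reactant, C9 is a stereocentre with four neighbours. In the product, C9 has three neighbours and is a stereocentre no longer. C1 has two neighbours there, C7 and its oxygen.

Electronic energies in the gas phase are used throughout; both levels are run on one set of geometries, from B3LYP-D3(BJ)/def2-SVP; by reaction energy is meant the difference between the reactant and the product, each at its lowest located minimum.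

This step's reaction energy reads -2.0 kcal/mol at B3LYP-D3(BJ)/def2-SVP and -2.8 kcal/mol at B3LYP-D3(BJ)/def2-TZVP, a shift of -0.8 kcal/mol.

In this class, with 919 steps counted, the shift has its median at -1.8 kcal/mol; -2.9 kcal/mol to -0.7 kcal/mol holds eight of ten; this step is among those counted and lies inside that span.

For a further step of this class, take 1.8 kcal/mol off the value at B3LYP-D3(BJ)/def2-SVP, and the result estimates that step's reaction energy at B3LYP-D3(BJ)/def2-TZVP, allowing 1.1 kcal/mol (how far that span reaches from its median); the margin tells how well the one level can stand in for the other in this class, not how accurate either is.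

This step by the rule: -2.0 kcal/mol less 1.8 kcal/mol comes to -3.8 kcal/mol; the value computed at B3LYP-D3(BJ)/def2-TZVP is -2.8 kcal/mol, a gap of 1.0 kcal/mol, inside the margin.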